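A: On seeing the structures, the forecaster thought of a ring opening joined to a hydrogen shift. The reactant is `[CH:8]#[C:2][C@@H:3]1[C@H:9](C)[C@@H]1C`, a three-membered ring with an ethynyl group on C3 and a methyl group on each of the other two ring carbons.

B: And what must change?

A: Reading the drawing: C9-C3 breaks, C3-H3 breaks, and C9-H3 forms. C3 is left with two neighbours, and the product is drawn as `[CH+:8]=[C:2]=[C-:3][C@@H](C)[CH2:9]C`, with a formal negative charge on C3 and a formal positive charge on C8. The three reacting atoms, C3, H3 and C9, make a ring of three at the saddle point.

B: How did the forecaster get from there to a barrier?

A: The forecaster reasoned that a divalent carbon at C3 would be costly to make from an ordinary ring. It reasoned that the opening of the ring and the neighbouring ethynyl group would help somewhat, but that this help should not pay for the lost carbon-carbon bond. The forecaster expected the backward closure to need only a small climb, so the forward barrier should lie just above the reaction energy.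

B: And the geometry?

A: The forecaster argued that such a costly step should have a transition state that looks like the product. It expected the ring bond to be largely severed there. The hydrogen was expected to bridge the two carbons while already displaced from C3.

B: Then the geometry of the calculated saddle point, please.

A: The ring bond starts as C9-C3 measuring 1.53 Å at the reactant end of the path, and the hydrogen's old bond as C3-H3 measuring 1.10 Å. The calculation gives 1.22 Å for C9-H3 and 1.46 Å for C3-H3 and 1.91 Å for C9-C3 at the transition state. The saddle point has a single imaginary frequency of 687i cm-1, and C3-H3 makes up 73% of the stretching of the three forming and breaking bonds in the imaginary mode.

B: How far have the bonds changed?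

A: A convention is needed: by bond order is meant the Wiberg bond order in the IAO basis, by charge the IAO charge, at B3LYP-D3(BJ)/def2-SVP. The calculation finds that on average the three forming and breaking bonds stand at 62% of their change in bond order at the transition state. Bond by bond, C3-H3 has covered 66% of the way to its product bond order, and C9-C3 has covered 58% of the way to its product bond order. As for the new bond, C9-H3 has covered 62% of the way to its product bond order.

B: Does the ethynyl unit take part?

A: The calculation gives C3-C2 with a bond order of 1.25 and C2-C8 with a bond order of 2.67.

B: Are there intermediates on the way?

A: By the calculation, the path has a single stage.

B: Now the energies. How are they counted?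

A: In what comes next, barriers are counted from the minimum at the reactant end of the path; unless something else is named they are given in electronic energy, in the gas phase, at ωB97M-V/def2-TZVP//B3LYP-D3(BJ)/def2-SVP. The calculation gives a reaction energy of 57.5 kcal/mol in electronic energy between the minima at the two ends of the path at ωB97M-V/def2-TZVP//B3LYP-D3(BJ)/def2-SVP in the gas phase. For the climb it gives a barrier of 66.4 kcal/mol in electronic energy above the minimum at the reactant end of the path at ωB97M-V/def2-TZVP//B3LYP-D3(BJ)/def2-SVP in the gas phase.

B: Then the guesses, one at a time. The height?

A: On the height, the blind forecast of 76.0 kcal/mol for the barrier in electronic energy above the minimum at the reactant end of the path at ωB97M-V/def2-TZVP//B3LYP-D3(BJ)/def2-SVP in the gas phase came out 9.6 kcal/mol too high.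

B: The place of the saddle point on the path?

A: On that, the blind forecast that the transition state would be late holds: the saddle point is late.

B: The hydrogen's old bond?

A: For this length, the blind forecast of 1.40 Å for C3-H3 at the transition state came out 0.06 Å too short, which counts as a hit.

B: And the ring bond?

A: For the ring bond, the forecast of 2.10 Å for C9-C3 came out 0.19 Å too long.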